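`[CH2:2]=[CH:3][CH:7]=[CH2:4].Fc1cc(F)cc(C[CH:1]=[O:8])c1`

The aldehyde carbon C1 carries O8 as its double-bonded partner, one hydrogen and a methylene linker out to a phenyl ring with two fluorines. On the other molecule, C2 and C4 are the bare methylene ends of the diene, and the inner carbons C3 and C7 carry nothing but hydrogen. As drawn: `[CH2:2]=[CH:3][CH:7]=[CH2:4].Fc1cc(F)cc(C[CH:1]=[O:8])c1>>Fc1cc(F)cc(C[C@H:1]2[CH2:2][CH:3]=[CH:7][CH2:4][O:8]2)c1`. The step drawn here, read from left to right, is a hetero-Diels-Alder reaction of a diene with a heterodienophile.

Reading the drawing: C2-C1 forms and C4-O8 forms. C3-C7 rises to a double bond, while C2-C3, C7-C4 and C1-O8 each drop to a single bond. The product is a six-membered ring with one oxygen in it. The saddle point is the endo one, and its reacting atoms form a ring of six.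

The forecaster reasoned that a strong, polar carbon-oxygen double bond pairs poorly with a diene. The forecaster argued that this diene has no activating groups. The difluorophenyl ring should reach the carbonyl only weakly through the saturated linker. The forecaster expected a barrier above that of an all-carbon case. The forecaster reasoned that two pi bonds are traded for two sigma bonds. It expected a smaller gain than in an all-carbon cycloaddition because the carbonyl pi bond is strong. The step should still run downhill in electronic energy.

From here on, energies are given in electronic energy at ωB97M-V/def2-TZVP//B3LYP-D3(BJ)/def2-SVP in the gas phase and a barrier is counted from the separated molecules, unless something else is named. The bare climb comes out as a barrier of 23.6 kcal/mol in electronic energy above the separated molecules at ωB97M-V/def2-TZVP//B3LYP-D3(BJ)/def2-SVP in the gas phase. The blind forecast of 28.0 kcal/mol for the barrier in electronic energy above the separated molecules at ωB97M-V/def2-TZVP//B3LYP-D3(BJ)/def2-SVP in the gas phase proved 4.4 kcal/mol too high.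

Now the other kinds of energy for the same saddle point. Next on the ladder comes a barrier of 26.3 kcal/mol in electronic energy with zero-point energy above the separated molecules at ωB97M-V/def2-TZVP//B3LYP-D3(BJ)/def2-SVP in the gas phase. Enthalpy gives a barrier of 25.1 kcal/mol in enthalpy above the separated molecules at ωB97M-V/def2-TZVP//B3LYP-D3(BJ)/def2-SVP in the gas phase. Moving to free energy, the count stands at a barrier of 39.7 kcal/mol in free energy (harmonic, 1 atm) above the separated molecules at ωB97M-V/def2-TZVP//B3LYP-D3(BJ)/def2-SVP in the gas phase. The low-mode treatment gives a barrier of 40.2 kcal/mol in free energy (low modes after Grimme, 1 atm) above the separated molecules at ωB97M-V/def2-TZVP//B3LYP-D3(BJ)/def2-SVP in the gas phase.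

A standard state names the pressure or concentration at which every species in a free energy is taken, and for a dissolved species that is a concentration. On that footing the calculation has a barrier of 37.8 kcal/mol in free energy (harmonic, 1 M) above the separated molecules at ωB97M-V/def2-TZVP//B3LYP-D3(BJ)/def2-SVP in the gas phase. Its low-mode counterpart is a barrier of 38.3 kcal/mol in free energy (low modes after Grimme, 1 M) above the separated molecules at ωB97M-V/def2-TZVP//B3LYP-D3(BJ)/def2-SVP in the gas phase.

So far every count started from the separated molecules. The other zero is the complex of the two partners. From there the climb is a barrier of 26.3 kcal/mol in electronic energy above the complex of the two partners at ωB97M-V/def2-TZVP//B3LYP-D3(BJ)/def2-SVP in the gas phase. The same zero gives a barrier of 26.4 kcal/mol in enthalpy above the complex of the two partners at ωB97M-V/def2-TZVP//B3LYP-D3(BJ)/def2-SVP in the gas phase. In free energy the count from the complex is a barrier of 31.0 kcal/mol in free energy (harmonic, 1 atm) above the complex of the two partners at ωB97M-V/def2-TZVP//B3LYP-D3(BJ)/def2-SVP in the gas phase.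

Now where the step leads. The step has a reaction energy that comes to -29.3 kcal/mol in electronic energy between the separate, relaxed molecules of the two sides at ωB97M-V/def2-TZVP//B3LYP-D3(BJ)/def2-SVP in the gas phase. The blind forecast of -26.0 kcal/mol for the reaction energy in electronic energy between the separate, relaxed molecules of the two sides at ωB97M-V/def2-TZVP//B3LYP-D3(BJ)/def2-SVP in the gas phase proved 3.3 kcal/mol too high. The path shows a reaction energy that comes to -21.3 kcal/mol in electronic energy between the minima at the two ends of the path at ωB97M-V/def2-TZVP//B3LYP-D3(BJ)/def2-SVP in the gas phase. It also carries a reaction energy that comes to -19.6 kcal/mol in electronic energy between the minima at the two ends of the path at B3LYP-D3(BJ)/def2-SVP in the gas phase.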